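What exactly changes between the two sides of this step, atom by atom?

Look at what sits on the reacting atoms in `[N-:9]=[N+:8]=[O:1].CC(=O)[C:6]#[C:5][Si](C)(C)C>>CC(=O)[c:6]1[o:1][n:8][n:9][c:5]1[Si](C)(C)C`: C6 of the alkyne carries an acetyl group, C5 carries a trimethylsilyl group, and neither carbon has a hydrogen. The other partner has no substituent at all: its three atoms are the chain O1, N8, N9.

As drawn, from left to right, this step is a 1,3-dipolar cycloaddition of nitrous oxide to an alkyne.

Nitrous oxide, `[N-:9]=[N+:8]=[O:1]`, is drawn with a double bond on each side of N8, a formal positive charge on N8 and a formal negative charge on the end atom N9, while O1 is neutral. The alkyne, `CC(=O)[C:6]#[C:5][Si](C)(C)C`, is a ketone whose carbonyl carbon is bonded straight to the triple bond. The product, `CC(=O)[c:6]1[o:1][n:8][n:9][c:5]1[Si](C)(C)C`, is one neutral molecule with a ring of five atoms: O1, N8, N9, C5, C6. Two bonds form. O1-C6 joins the oxygen end of the chain to the carbon bearing the acetyl group, and N9-C5 joins the nitrogen end to the carbon bearing silicon. The triple bond between C5 and C6 is gone, and with it the O1-N8 double bond of the chain as drawn and both formal charges; these atoms remain neighbours inside the ring, whose Kekulé form keeps the N8-N9 double bond.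

The energies are electronic, in the gas phase; only the level of the energy changes: the geometries are those of B3LYP-D3(BJ)/def2-SVP; a reaction energy is the difference between the separate, relaxed molecules of the two sides.

At M06-2X/def2-TZVP this step's reaction energy is -38.4 kcal/mol; at ωB97M-V/def2-TZVP it is -41.3 kcal/mol: a shift of -2.9 kcal/mol.

For this class (56 counted steps), the shift has its median at -3.4 kcal/mol; -3.9 kcal/mol to -3.1 kcal/mol holds eight of ten; this step is among those counted and lies over that span.

As to a further step of the class, the estimate of the reaction energy at ωB97M-V/def2-TZVP is the value at M06-2X/def2-TZVP less 3.4 kcal/mol; the margin is 0.5 kcal/mol (how far the span above reaches from its median); the margin tells how well the one level can stand in for the other in this class, not how accurate either is.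

This step by the rule: -38.4 kcal/mol less 3.4 kcal/mol comes to -41.8 kcal/mol; the calculation at ωB97M-V/def2-TZVP has -41.3 kcal/mol; 0.5 kcal/mol apart, inside the margin; a step beyond the span's end nearer the median can still lie inside the margin, which is the span's longer side.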